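Start with the drawing: `C1CCC([C:5]([CH:9]=[C:3]=[O:6])=[O:4])C1.[CH:8]#[CH:7]>>C1CCC([c:5]2[cH:9][c:3](=[O:6])[cH:7][cH:8][o:4]2)C1`. Now look at what sits on the labelled atoms. C5 carries the cyclopentyl ring and a double bond to O4. C9 bears one hydrogen and links C5 to C3. C3 has double bonds to C9 and to O6, so it is the central carbon of a ketene. Your other partner, `[CH:8]#[CH:7]`, has nothing on it: C7 and C8 each bear one hydrogen. The drawn product, `[O:6]=[c:3]1[cH:7][cH:8][o:4][c:5](C2CCCC2)[cH:9]1`, holds a six-membered ring with the cyclopentyl group on it. Two bonds form, O4-C8 and C3-C7. Among the others, C5-C9 rises to a double bond, C7-C8 drops to a double bond, O4-C5 drops to a single bond and C9-C3 drops to a single bond.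

As drawn, from left to right, this step is a [4+2] cycloaddition of an alpha-oxoketene with an alkyne to a 4H-pyran-4-one.

What would you expect from these structures alone? The forecaster reasoned that C3 would be the most electrophilic atom in the molecule. It expected the alkyne to attack there. It thought O4 would engage C8 only once C8 had acquired positive character. The forecaster concluded that C3-C7 would change before O4-C8, in one stage with no intermediate. It reasoned that the stable product and the work of the first bond would put the transition state at a central point. It reasoned that acetylene would be a poor partner with a strong triple bond to distort, and it expected the electrophilic ketene carbon to ease that cost.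

Now walk the path with me. Unless something else is named, an energy here is an electronic energy at B3LYP-D3(BJ)/def2-SVP in the gas phase, and a barrier is counted from the complex of the two partners. The bond orders are of Wiberg's kind, in the IAO basis. Keep your eye on O4-C8 and C3-C7: at 2% of the stretch of the path in which the bonds change the electronic energy at B3LYP-D3(BJ)/def2-SVP in the gas phase is 13.8 kcal/mol above the complex of the two partners, with O4-C8 at 2.38 Å (bond order 0.05), C3-C7 at 2.48 Å (0.08).

Where does the transition state lie? The transition state comes at 32% of the stretch of the path in which the bonds change. The blind forecast that the transition state would be central does not hold: judged by how far the bond changes have come at the transition state, 23% on average (under 40% early, over 60% late), the transition state is early; the per cent of the stretch says where it lies on the way, which is another measure.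

How high is the climb? The calculation gives a barrier of 26.7 kcal/mol in electronic energy above the complex of the two partners at ωB97M-V/def2-TZVP//B3LYP-D3(BJ)/def2-SVP in the gas phase. Beside that figure stands a barrier of 20.2 kcal/mol in electronic energy above the complex of the two partners at B3LYP-D3(BJ)/def2-SVP in the gas phase. The blind forecast of 27.0 kcal/mol for the barrier in electronic energy above the complex of the two partners at B3LYP-D3(BJ)/def2-SVP in the gas phase lies 6.8 kcal/mol over the calculated value.

Do O4-C8 and C3-C7 change together or one after the other? C3-C7 reaches half of its change at 47% of the stretch of the path in which the bonds change, and O4-C8 reaches half of its change at 57% of that stretch. The blind forecast that C3-C7 would change before O4-C8 along the path has the numbers leaning its way: they put C3-C7 ahead, though not by enough on every measure for a firm call.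

How many stages does the path have? The forecast that the path would run in one stage holds: the path runs in one stage.

Look again at O4-C8 and C3-C7: at 77% of the stretch of the path in which the bonds change the electronic energy at B3LYP-D3(BJ)/def2-SVP in the gas phase is 17.7 kcal/mol below the complex of the two partners, with O4-C8 at 1.74 Å (bond order 0.81), C3-C7 at 1.62 Å (0.91). The point at 77% of that stretch is not the path's end: its energy stands 41.3 kcal/mol above the minimum at the product end of the path. The step has a reaction energy in electronic energy between the minima at the two ends of the path at B3LYP-D3(BJ)/def2-SVP in the gas phase that comes to -59.0 kcal/mol.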